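The problem as it is set concerns the exchange `[CH4:4].C=C(C)[NH:2][C:7](N)=O>>C=C(C)[NH2:2].N[C:7](=O)[CH3:4]`, in which methane and a substituted urea give an enamine and acetamide. How high is the barrier, and which of the two forming bonds, N2-H4 or C4-C7, is further along at the transition state? The convention is this: what follows is electronic energy at B3LYP-D3/TZVP in the gas phase wherever nothing else is named, with each barrier counted from the separate reactants, each as the data set optimised it on its own. The RGD1 data set gives the energies, at B3LYP-D3/TZVP; ours, on the set's geometries, are the bond orders and charges, at B3LYP-D3(BJ)/def2-SVP; the set assigned the saddle point to this reaction with a trained classifier, and it reports no path followed from it at a DFT level.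

The solution begins with the drawn structures. In the reactants H4 is bonded to C4 in methane `[CH4:4]`, and N2 is bonded to the carbonyl carbon C7 in `C=C(C)[NH:2][C:7](N)=O`. C7 also bears an oxygen and an amino group, and N2 bears one hydrogen and the isopropenyl group. In the products the former H4 sits on N2 in `C=C(C)[NH2:2]`, and C4 sits on C7 in `[CH3:4][C:7](N)=O`. Four bonds therefore change. C4-H4 breaks and C7-N2 breaks. C4-C7 forms and N2-H4 forms. The four reacting atoms make up a ring of four atoms at the saddle point.

What would one anticipate from the structures alone? The forecaster reasoned that neither reactant offers any help to this exchange. It reasoned that methane has no polarisation, no lone pair and no low empty orbital, so that its bond to hydrogen would have to be cut by force. The forecaster argued that N2 should be a poor base, since its lone pair was thought to be shared with the carbonyl group and with the isopropenyl double bond. The forecaster judged that the same sharing should strengthen the bond from C7 to N2, and that the amino group on C7 should make that carbon a poorer acceptor. It expected a four-membered ring with a badly bent bridging hydrogen to cost a great deal. The forecaster inferred that the saddle point should lie late, and it concluded that the barrier should be very high. In such a geometry the bond from C4 to H4 was expected to be past the middle of its breaking, and the hydrogen was expected to stand closer to nitrogen than to carbon.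

The height comes first. The calculation gives a barrier in electronic energy at B3LYP-D3/TZVP in the gas phase (above the separate reactants, each as the data set optimised it on its own) that comes to 83.4 kcal/mol. On this quantity, the blind forecast of 75.0 kcal/mol for the barrier in electronic energy at B3LYP-D3/TZVP in the gas phase (above the separate reactants, each as the data set optimised it on its own) came out 8.4 kcal/mol too low. For the balance of the two sides the calculation gives a 5.9 kcal/mol reaction energy in electronic energy at B3LYP-D3/TZVP in the gas phase (between the molecules of the two sides, each as the data set optimised it on its own). The way back has a reverse barrier in electronic energy at B3LYP-D3/TZVP in the gas phase (above the separate products, each as the data set optimised it on its own) that comes to 77.4 kcal/mol.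

The geometry of the ring is the next question. The saddle point shows 2.29 Å for C4-C7 and 1.13 Å for N2-H4 and 1.66 Å for C4-H4 and 1.64 Å for C7-N2 at the transition state. On the bond to nitrogen, the forecast of 1.30 Å for N2-H4 came out 0.17 Å too long. On the methane bond, the forecast of 1.40 Å for C4-H4 came out 0.26 Å too short.

How far has each bond come in this one picture? Here a definition is needed: bond orders are Wiberg bond orders in the IAO basis and charges are IAO charges, at B3LYP-D3(BJ)/def2-SVP on the data set's geometries. On the two forming bonds, the bond order of N2-H4 at the transition state, 0.60, is larger than that of C4-C7, 0.29. In shares of the change, N2-H4 has made 66% of its change in bond order at the transition state, and C4-C7 has made 30% of its change in bond order. On the two breaking bonds, C4-H4 has made 76% of its change in bond order, and C7-N2 has made 36% of its change in bond order. The calculation assigns the methyl carbon -0.76 e on C4 and the carbonyl carbon 0.51 e on C7. As to the position of the saddle point as a whole, on average the four forming and breaking bonds stand at 52% of their change in bond order, and this is a central transition state.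

Answer: a barrier of 83.4 kcal/mol in electronic energy at B3LYP-D3/TZVP in the gas phase (above the separate reactants, each as the data set optimised it on its own); N2-H4 further along than C4-C7 at the transition state.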